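`C=[CH:7]/[C:8](N)=[CH:4]\N`

The ring of atoms in which the bonds change has four members at the saddle point, C7, H7, C8 and C4, and it belongs to the reaction `C=[CH:7]/[C:8](N)=[CH:4]\N>>C=[C:7]1[CH:4](N)[CH:8]1N`. The steps classed with this one are steps that start from one molecule, taken from a public data set and computed anew; they share one pattern of bonds with it: a carbon-carbon bond forms, a carbon-hydrogen bond forms, a carbon-hydrogen bond breaks and a carbon-carbon double bond becomes a single bond. Membership goes by the changing bonds and by which of them share an atom, not by what else the molecule bears; the largest member has 9 non-hydrogen atoms.

The reactant `C=[CH:7]/[C:8](N)=[CH:4]\N` is an open chain of four carbons with two double bonds, a diene that carries two amino groups. One double bond joins a methylene end to C7, which bears H7. A single bond joins C7 to C8, and C8 bears one amino group. The second double bond runs from C8 to C4, and C4 bears the other amino group and a hydrogen. H7 passes from one carbon to its neighbour: C7-H7 breaks and C8-H7 forms. In the same step C4-C7 forms, linking the nitrogen-bearing end of the chain to C7, and C8-C4 drops to a single bond. The product `C=[C:7]1[CH:4](N)[CH:8]1N` has a new three-membered carbon ring made of C4, C7 and C8. In it C7 bears the methylene end by its double bond, outside the ring, C8 bears the former H7 and an amino group, and C4 bears a hydrogen and an amino group.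

One level throughout, B3LYP-D3(BJ)/def2-SVP, gas phase, geometries and harmonic frequencies included; in this class one molecule passes through the saddle point; each barrier is taken from the minimum at the reactant end of the path. No vibration is ever at rest; what all of them keep at absolute zero is the zero-point energy, and its change enters the barrier. For this step the calculation gives 90.1 kcal/mol in electronic energy and 86.3 kcal/mol with zero-point energy: its correction is -3.8 kcal/mol. In the 53 steps counted for this class the median correction is -3.5 kcal/mol, four in five from -4.1 kcal/mol to -2.7 kcal/mol; this step's correction lies inside that range. The rule to carry over: electronic barrier less 3.5 kcal/mol gives the barrier with zero-point energy, within 0.8 kcal/mol for at least four in five counted steps. Here: 90.1 kcal/mol less 3.5 kcal/mol leaves 86.6 kcal/mol, against 86.3 kcal/mol computed: 0.3 kcal/mol apart, inside the margin.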